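The bonds to make and break sit on the labelled atoms of this reaction: `[H]/N=[C:3](/C)[C@H:1](C)[N:8]=[C:4]=O>>[H]/N=[C:3](/C)[N:8]1[C:4](=O)[C@H:1]1C`. This step is classed by the bonds that change in it: a carbon-carbon bond forms, a carbon-nitrogen bond forms, a carbon-carbon bond breaks and a carbon-nitrogen double bond becomes a single bond; the other members are steps that start from one molecule, taken from a public data set and computed anew, that share this pattern. For the class it counts which bonds change and which of them share an atom, nothing else in the molecule; no member has more than 10 non-hydrogen atoms.

C1-C4 forms, C3-N8 forms, C1-C3 breaks, and N8-C4 drops to a single bond. One molecule stands on each side of the arrow, with the same atoms in both. The reactant is an open chain built around C1, a stereocentre that carries one hydrogen and one methyl group. On one side, C1 is bonded to C3, the carbon of an imine. C3 bears a methyl group and a double bond to a nitrogen that carries one hydrogen. On the other side, C1 is bonded to N8, the nitrogen of an isocyanate group, in which N8 is double-bonded to C4 and C4 is double-bonded to oxygen. What is new in the product is a ring of three atoms, made of C1, C4 and N8, with C4 as a carbonyl carbon inside it. N8 now bears C3 outside that ring, and C3 now bears two nitrogens, N8 and the imine nitrogen.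

Barriers from the minimum at the reactant end of the path, in electronic energy, in the gas phase, on geometries optimised at B3LYP-D3(BJ)/def2-SVP. From M06-2X/def2-TZVP to ωB97M-V/def2-TZVP this step's barrier goes from 87.3 kcal/mol to 87.5 kcal/mol: by +0.2 kcal/mol. In its class, 101 steps computed alike, the same change comes to +0.7 kcal/mol in the median and to between -1.2 kcal/mol and +2.2 kcal/mol in eight of ten: this step lies inside that span. The class moves by +0.7 kcal/mol in the median, by less than its allowance; on a single step the median may help or not; what carries over to a next step computed alike is the barrier at M06-2X/def2-TZVP plus the class's median, with an allowance of 1.9 kcal/mol, as an estimate of the barrier at ωB97M-V/def2-TZVP: the sum lay that near in eight of ten or more of the steps counted. If nothing is added, this step's barrier at M06-2X/def2-TZVP is 0.2 kcal/mol off the one at ωB97M-V/def2-TZVP; with the median added the sum reads 88.0 kcal/mol and misses by 0.5 kcal/mol: within the allowance; here the barrier at M06-2X/def2-TZVP taken as it is lies nearer than the sum. The 101 steps counted include this step.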